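`C[C:5]1([C:8]2(C)C[NH:7]2)N=[CH:4]1`

Let us put the bonds on the board. Two bonds break: C5-C4 breaks, and N7-C8 breaks. One bond forms: N7-C4 forms. Between them sits C5-C8, drawn single in the reactant and double in the product. The whole step reads `C[C:5]1([C:8]2(C)C[NH:7]2)N=[CH:4]1>>C[C:5]1=[C:8](C)C[NH:7][CH:4]=N1`.

What do we have around these atoms? In the reactant `C[C:5]1([C:8]2(C)C[NH:7]2)N=[CH:4]1` there are two three-membered rings joined by C5-C8. One ring holds C5, C4 and an unlabelled nitrogen, with a double bond between that nitrogen and C4. The other ring holds C8, N7 and a methylene carbon. C5 and C8 each carry a methyl group, so both are bonded to four non-hydrogen atoms. N7 carries one hydrogen, and C4 carries one hydrogen. In the product `C[C:5]1=[C:8](C)C[NH:7][CH:4]=N1` both small rings are gone and one six-membered ring stands in their place: C5, C8, the methylene carbon, N7, C4 and the unlabelled nitrogen. The double bond from that nitrogen to C4 is drawn on both sides.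

The four reacting atoms, C4, C5, C8 and N7, make a ring of four at the saddle point. N7 gives up one carbon of that ring and takes another. So we have questions. How long are the three forming and breaking bonds at the saddle point? Which of the two breaking bonds has changed further there? Where does N7 sit between its old carbon and its new one?

For the geometry, the calculation gives lengths of 1.52 Å for C5-C4 and 2.05 Å for N7-C8 and 2.04 Å for N7-C4 at the transition state. For N7 between its two carbons we can say this: N7-C8 at the transition state, 2.05 Å, and N7-C4, 2.04 Å, are about the same.

Lengths alone leave the second question open, and we need bond orders; charges are IAO charges and bond orders are Wiberg bond orders in the IAO basis, at B3LYP-D3(BJ)/def2-SVP on the data set's geometries. For the two breaking bonds the calculation finds that the bond order of N7-C8 at the transition state, 0.33, is smaller than that of C5-C4, 0.78. Put as shares of each bond's change, N7-C8 has made 68% of its change in bond order at the transition state, and C5-C4 has made 20% of its change in bond order. The comparison of the two is plain: at the transition state, C5-C4 is less advanced than N7-C8. And the new bond to N7? There N7-C4 has made 32% of its change in bond order at the transition state, and at the transition state, N7-C4 is less advanced than N7-C8. What of the carbon-carbon link between the two old rings? The calculation shows C5-C8 with a bond order of 1.24 at the transition state.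

With N7 held between two carbons, how is the charge spread? We find a charge of -0.57 e on N7 and a charge of 0.21 e on C8.

Does the saddle point look like the reactant or like the product? The calculation gives that on average the three forming and breaking bonds stand at 40% of their change in bond order at the transition state, and the saddle point is early.

Now we turn to energies, and we fix the convention: unless something else is named, an energy here is an electronic energy at B3LYP-D3/TZVP in the gas phase, and a barrier is counted from the reactant as the data set optimised it on its own. The saddle point and the energies, at B3LYP-D3/TZVP, come from the RGD1 data set, which assigned the saddle point to this reaction with a trained classifier and reports no path followed from it at a DFT level; ours, on the data set's geometries, are the bond orders and charges, at B3LYP-D3(BJ)/def2-SVP. The data set lists this step in the opposite direction: the side told here as the reactant is the one that it lists as the product, and the barrier told here is counted from the data set's own energies of the saddle point and of that side.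

How high is the climb? The calculation gives a 52.2 kcal/mol barrier in electronic energy at B3LYP-D3/TZVP in the gas phase (above the reactant as the data set optimised it on its own). How do the two sides compare, two small rings against one six-membered ring? We get a reaction energy in electronic energy at B3LYP-D3/TZVP in the gas phase (between the molecules of the two sides, each as the data set optimised it on its own) that comes to -58.9 kcal/mol. And for the way back, the calculation gives a 111.1 kcal/mol reverse barrier in electronic energy at B3LYP-D3/TZVP in the gas phase (above the product as the data set optimised it on its own).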